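In `CS[c:1]1o[cH:3][cH:6][cH:2]1` the methylthio group sits on C1, which is bonded to the ring oxygen, while C3, the other carbon bonded to that oxygen, bears only hydrogen. C2 and C6 lie between these two ring ends. In `c1coc(C[CH:7]=[O:4])c1` the carbonyl carbon C7 carries a hydrogen and a furanylmethyl group, and O4 is the carbonyl oxygen.

The carbonyl group can lie across C1 and C3 in two ways. On the meta paths C3-C7 and C1-O4 form, as drawn in `CS[c:1]1o[cH:3][cH:6][cH:2]1.c1coc(C[CH:7]=[O:4])c1>>CS[C@@:1]12O[C@@H:3]([CH:6]=[CH:2]1)[C@@H:7](Cc1ccco1)[O:4]2`. In that product C1 carries the sulfur and two oxygens. On the ortho paths C1-C7 and C3-O4 form, as drawn in `CS[c:1]1o[cH:3][cH:6][cH:2]1.c1coc(C[CH:7]=[O:4])c1>>CS[C@:1]12O[C@H:3]([CH:6]=[CH:2]1)[O:4][C@H:7]2Cc1ccco1`. In that product C3 carries two oxygens and C1 carries the sulfur and one oxygen. Each pairing comes in an endo and an exo form, which makes four paths. On each of them C7-O4 drops to a single bond, and the reacting atoms form a ring of six atoms at the transition state.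

The forecaster reasoned that the sulfur group on C1 would push nucleophilic character onto the remote end, C3. It reasoned that C3 should therefore pair with the electrophilic carbon C7. The forecaster thought that O4 closing onto C1 would create a highly stabilized carbon. The ortho pairing should offer neither advantage, and the forecaster expected that both ortho paths would lie above both meta paths. The forecaster judged that the furanylmethyl group on C7 would disfavour endo, and it expected exo below endo within each pair. The gap between the pairings should exceed the gap between exo and endo. The expected order would run exo meta, endo meta, exo ortho, endo ortho.

Unless something else is named, barriers are counted from the separated molecules and given in electronic energy, in the gas phase, at ωB97M-V/def2-TZVP//B3LYP-D3(BJ)/def2-SVP. The blind forecast that the barriers would rise in the order the exo meta path, the endo meta path, the exo ortho path and the endo ortho path does not hold: in rising order of the barrier in electronic energy above the separated molecules at ωB97M-V/def2-TZVP//B3LYP-D3(BJ)/def2-SVP in the gas phase: the endo meta path, 17.8 kcal/mol; the exo meta path, 19.0 kcal/mol; the endo ortho path, 21.6 kcal/mol; the exo ortho path, 27.0 kcal/mol.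

Within the meta pair, the endo meta path is favoured over the exo meta path, of the paths computed. In the calculation, the barrier in electronic energy above the separated molecules at ωB97M-V/def2-TZVP//B3LYP-D3(BJ)/def2-SVP in the gas phase of the exo meta path lies 1.2 kcal/mol above that of the endo meta path. Across the two endo forms, the barrier in electronic energy above the separated molecules at ωB97M-V/def2-TZVP//B3LYP-D3(BJ)/def2-SVP in the gas phase of the endo ortho path lies 3.8 kcal/mol above that of the endo meta path.

What do the transition states look like? By bond order is meant the Wiberg bond order in the IAO basis, at B3LYP-D3(BJ)/def2-SVP. The transition state is central in all four paths. Bond by bond, at the transition state of the endo meta path, C3-C7 is further along than C1-O4. The optimised structure has the two values behind this: C3-C7 has covered 73% of the way to its product bond order at the transition state of the endo meta path, and C1-O4 has covered 35% of the way to its product bond order. Turning to its exo partner, at the transition state of the exo meta path, C3-C7 is further along than C1-O4. The corresponding values are these: C3-C7 has covered 71% of the way to its product bond order at the transition state of the exo meta path, and C1-O4 has covered 34% of the way to its product bond order.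

On the ortho side the bonds in question are C1-C7 and C3-O4. For the endo form, C1-C7 has covered 61% of the way to its product bond order at the transition state of the endo ortho path, and C3-O4 has covered 44% of the way to its product bond order. For the exo form, C1-C7 has covered 59% of the way to its product bond order at the transition state of the exo ortho path, and C3-O4 has covered 43% of the way to its product bond order. Across the four paths, in rising order of the synchronicity at the transition state: the exo meta path, 0.64, and the endo meta path, 0.65, about the same; the endo ortho path, 0.84, and the exo ortho path, 0.84, about the same.

The two meta paths also come to a barrier on the endo meta path of 15.5 kcal/mol in electronic energy above the separated molecules at B3LYP-D3(BJ)/def2-SVP in the gas phase and a barrier on the exo meta path of 16.4 kcal/mol in electronic energy above the separated molecules at B3LYP-D3(BJ)/def2-SVP in the gas phase.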